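`CC(C)(C)[C-:5]([CH:3]=[CH2:4])[N+:9]#[C:8]C`

On the negatively charged carbon C5 of the reactant sit three groups: a tert-butyl group, a vinyl group made up of C3 and C4, and the positively charged nitrogen N9. N9 is joined by a triple bond to C8, which carries a methyl group. The reaction as drawn is `CC(C)(C)[C-:5]([CH:3]=[CH2:4])[N+:9]#[C:8]C>>CC(C)(C)[C:5]1=[CH:3][CH2:4][C:8](C)=[N:9]1`. The step drawn here, read from left to right, is a 1,5-electrocyclisation of a C-vinyl nitrile ylide. The reactant `[CH2:4]=[CH:3][C-:5]([N+:9]#[C:8]C)C(C)(C)C` is an open chain: the five atoms C4, C3, C5, N9 and C8 run in sequence from the methylene end of the vinyl group to the carbon that bears the methyl group. C3 carries one hydrogen and C4 two, and neither C5 nor C8 carries any. The two ends of this chain, C4 and C8, are the atoms that become bonded. C8-C4 forms as a new carbon-carbon single bond. C3-C4 drops to a single bond, and C5-C3 rises to a double bond. The triple bond between N9 and C8 of the reactant is a double bond in the product. The tert-butyl group stays on C5 and the methyl group on C8, and the hydrogens stay on C3 and C4, so that no hydrogen changes its carbon. The product `C[C:8]1=[N:9][C:5](C(C)(C)C)=[CH:3][CH2:4]1` is a neutral five-membered ring of four carbons and one nitrogen, with the formal charges of the reactant gone, and its one ring atom that bears two hydrogens is C4. Both barriers are electronic energies in the gas phase, counted from the reactant at its lowest located minimum, on geometries from B3LYP-D3(BJ)/def2-SVP. At B3LYP-D3(BJ)/def2-SVP this step's barrier is 12.1 kcal/mol, at ωB97M-V/def2-TZVP 9.6 kcal/mol: a move by -2.5 kcal/mol. Its class, 39 steps computed alike, has a median of -2.7 kcal/mol for that change, with eight of ten from -3.3 kcal/mol to -2.3 kcal/mol: this step lies inside that span. A next step of this class computed alike: its barrier at B3LYP-D3(BJ)/def2-SVP plus the class's median, give or take 0.6 kcal/mol, is what to expect at ωB97M-V/def2-TZVP: it held in eight of ten or more of these steps. For this step the sum is 9.4 kcal/mol and the barrier at ωB97M-V/def2-TZVP 9.6 kcal/mol: 0.2 kcal/mol apart, within the allowance; without the median added the miss is 2.5 kcal/mol; this step is one of the 39 steps counted.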